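The question is what the step `C[C:9]#[N+:6][O-:8].[CH2:3]=[S:2]>>C[C:9]1=[N:6][O:8][CH2:3][S:2]1` does to its two molecules, bond by bond, and what separates its two reaction energies.

The step drawn here, read from left to right, is a 1,3-dipolar cycloaddition of a nitrile oxide to a thiocarbonyl group.

A methyl group sits on C9 of the nitrile oxide `C[C:9]#[N+:6][O-:8]`, at one end of its three-atom chain; O8 at the other end carries the formal negative charge, and N6 in the middle carries the formal positive charge. The thiocarbonyl partner `[CH2:3]=[S:2]` carries two hydrogens on C3, and S2 stands at its other end. The product side holds one molecule, `C[C:9]1=[N:6][O:8][CH2:3][S:2]1`, a five-membered ring of two carbons, one nitrogen, one oxygen and one sulfur, with no formal charges. Two bonds are new: C9-S2 forms between the methyl-bearing carbon and the sulfur, and O8-C3 forms between the oxygen and the methylene carbon. Gone are one bond of the triple link C9-N6, which is drawn double in the product, and one bond of the double link S2-C3, which drops to a single bond.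

Both reaction energies are taken between the separate, relaxed molecules of the two sides, the reactant side's energy being taken off the product side's; the level is B3LYP-D3(BJ)/def2-SVP in the gas phase, for geometries and harmonic frequencies too; the class is one in which two molecules become one; free energies are for ideal gases at 298.15 K, each species at 1 atm. The correction of this step is +15.6 kcal/mol: its reaction energy is -43.1 kcal/mol in electronic energy and -27.5 kcal/mol in free energy. By itself the entropy term is +12.8 kcal/mol: of two molecules' translation and rotation only one molecule's is left in the product; the rest of the correction, +2.8 kcal/mol, is zero-point energy and thermal enthalpy. Over all 22,021 computed steps in which two molecules become one, whatever their class, none larger than 28 non-hydrogen atoms, the median of the corrections is +18.1 kcal/mol and four in five fall between +16.1 kcal/mol and +19.7 kcal/mol; for a step whose class is not counted, that gives: electronic reaction energy plus 18.1 kcal/mol, margin 2.0 kcal/mol. The margin is too narrow for some kinds of joining, though, whose correction is only about 15 kcal/mol. +16.5 kcal/mol is the median correction of 71 counted steps of this one class; four in five of them lie from +15.3 kcal/mol to +18.0 kcal/mol; this step's own correction lies inside that range. For a further step of the class: add 16.5 kcal/mol to its electronic reaction energy to obtain the one in free energy; margin 1.5 kcal/mol, as far as that range reaches from the median; what the margin covers is the correction's spread, not the error of a reaction energy. For this step the count of molecules alone leads to -25.0 kcal/mol, the calculation to -27.5 kcal/mol: a gap of 2.5 kcal/mol, outside the count's margin of 2.0 kcal/mol. With the class's median instead, -43.1 kcal/mol plus 16.5 kcal/mol makes -26.6 kcal/mol, 0.9 kcal/mol away from the computed -27.5 kcal/mol, inside the class's margin of 1.5 kcal/mol; of the two the class's rule lands nearer.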